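`C[C@@H]1/[C:9](=[N:3]/O)C[CH2:1]1`

Student: If a paper quotes one barrier for this hydrogen shift, what do other levels of theory give for the same saddle point?

Tutor: Start with the bonds. C1-H1 breaks and N3-H1 forms, so H1 leaves a ring carbon and ends up on the nitrogen. Written out with its labels, the step is `C[C@@H]1/[C:9](=[N:3]/O)C[CH2:1]1>>C[C@@H]1[C+:9]([NH:3]O)C[CH-:1]1`.

Now read the reactant, `C[C@H]1[CH2:1]C/[C:9]1=[N:3]\O`. It is a four-membered carbon ring. C9 is a ring atom and carries a double bond to N3, which lies outside the ring and bears a hydroxyl group. One neighbour of C9 in the ring holds the methyl group; the other is a methylene carbon, and behind that methylene comes C1, the carbon that gives up H1. In the product, `C[C@H]1[CH-:1]C[C+:9]1[NH:3]O`, N3 has the former H1 and its hydroxyl group, C9 is drawn with a positive formal charge and C1 with a negative one. C9-N3 drops to a single bond in the drawing. No atom joins or leaves the molecule.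

Two questions are open. How high is the saddle point above the reactant minimum? And what becomes of that number when another level is used to evaluate the energy?

A word on how the numbers arise. The saddle point and the two minima were optimised at B3LYP-D3(BJ)/def2-SVP; every other level is a single point on those structures. As for conventions, barriers are counted from the minimum at the reactant end of the path; unless something else is named they are given in electronic energy, in the gas phase, at B3LYP-D3(BJ)/def2-SVP.

At the geometry's own level the hydrogen shift has a barrier of 98.2 kcal/mol in electronic energy above the minimum at the reactant end of the path at B3LYP-D3(BJ)/def2-SVP in the gas phase. Leaving out the dispersion term, the calculation gives a barrier of 98.6 kcal/mol in electronic energy above the minimum at the reactant end of the path at B3LYP/def2-SVP//B3LYP-D3(BJ)/def2-SVP in the gas phase. Next in the list of levels comes a barrier of 97.4 kcal/mol in electronic energy above the minimum at the reactant end of the path at M06-2X/def2-TZVP//B3LYP-D3(BJ)/def2-SVP in the gas phase. The fourth level yields a barrier of 98.2 kcal/mol in electronic energy above the minimum at the reactant end of the path at ωB97M-V/def2-TZVP//B3LYP-D3(BJ)/def2-SVP in the gas phase.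

The reaction energies belong in a paragraph of their own. The product minimum lies at an 85.5 kcal/mol reaction energy in electronic energy between the minima at the two ends of the path at B3LYP-D3(BJ)/def2-SVP in the gas phase. The same level stripped of its dispersion term has an 86.0 kcal/mol reaction energy in electronic energy between the minima at the two ends of the path at B3LYP/def2-SVP//B3LYP-D3(BJ)/def2-SVP in the gas phase. Then comes an 86.9 kcal/mol reaction energy in electronic energy between the minima at the two ends of the path at M06-2X/def2-TZVP//B3LYP-D3(BJ)/def2-SVP in the gas phase. The remaining level has an 88.8 kcal/mol reaction energy in electronic energy between the minima at the two ends of the path at ωB97M-V/def2-TZVP//B3LYP-D3(BJ)/def2-SVP in the gas phase.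

Now your actual question, the shifts of the barrier, in the same order of levels. At B3LYP-D3(BJ)/def2-SVP, in electronic energy, the D3(BJ) dispersion term moves the barrier, counted from the minimum at the reactant end of the path, by 0.4 kcal/mol, which counts as about the same. Set against B3LYP-D3(BJ)/def2-SVP, M06-2X/def2-TZVP//B3LYP-D3(BJ)/def2-SVP moves the barrier, counted from the minimum at the reactant end of the path, by 0.8 kcal/mol, which counts as about the same, both in electronic energy in the gas phase. Set against B3LYP-D3(BJ)/def2-SVP, ωB97M-V/def2-TZVP//B3LYP-D3(BJ)/def2-SVP moves the barrier, counted from the minimum at the reactant end of the path, by 0.0 kcal/mol, which counts as about the same, both in electronic energy in the gas phase.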